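`CC[S:3]([CH2:4][CH3:5])=[N:6]C(=O)c1ccc(Br)cc1`

Notes to self on one sulfilimine step. Sulfur S3 carries two ethyl groups and is drawn with a double bond to N6, and N6 carries a para-bromobenzoyl group, its carbonyl carbon attached directly to the nitrogen. One ethyl group is the reacting one: C4 is its methylene carbon, bonded to S3, and C5 is its methyl end, with H5 among its three hydrogens. The labelled step is `CC[S:3]([CH2:4][CH3:5])=[N:6]C(=O)c1ccc(Br)cc1>>[CH2:5]=[CH2:4].CC[S:3][NH:6]C(=O)c1ccc(Br)cc1`. As drawn, from left to right, this step is a syn elimination of a sulfilimine over five centres, the nitrogen taking the beta hydrogen, giving an alkene and a sulfenamide. One neutral molecule goes in, with no formal charges drawn, and two neutral molecules come out: ethene and the sulfenamide. H5 moves between two heavy atoms: H5-C5 breaks and H5-N6 forms. C4-S3 breaks as well, and this detaches the two-carbon unit from sulfur. C5-C4 rises to a double bond, which gives the ethene, with C4 and C5 each now a methylene end. In the sulfenamide, the bond between sulfur and nitrogen is drawn single. S3 now has two neighbours, N6 and the carbon of one ethyl group. N6 now has three neighbours: S3, the former H5 and the carbonyl carbon. Gas phase, electronic energies, barriers from the reactant at its lowest located minimum; the geometries come from B3LYP-D3(BJ)/def2-SVP. This step's barrier reads 26.4 kcal/mol at B3LYP/def2-SVP and 25.9 kcal/mol at B3LYP-D3(BJ)/def2-SVP, a move by -0.5 kcal/mol. In its class the 95 steps computed alike have a median move of 0.0 kcal/mol; eight of ten are found in the span from -0.8 kcal/mol to +0.8 kcal/mol: this step lies inside that span. The class's median move, 0.0 kcal/mol, is slight, and the allowance is what counts; the barrier at B3LYP-D3(BJ)/def2-SVP of a next step computed alike is estimated by its barrier at B3LYP/def2-SVP with the class's median added, give or take 0.8 kcal/mol: it held in eight of ten or more of these steps. For this step the sum of 26.4 kcal/mol and the median is 26.4 kcal/mol; the barrier at B3LYP-D3(BJ)/def2-SVP is 25.9 kcal/mol, 0.5 kcal/mol away, within the allowance; without the median the distance is 0.5 kcal/mol. This step belongs to the 95 steps counted. On the same geometries the more reliable ωB97M-V/def2-TZVP gives this step a barrier of 37.1 kcal/mol.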